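The forecaster thought at once of a formyl group hopping from nitrogen to carbon. The starting material `C[C:3](C)=[CH:6][NH:7][CH:1]=O` carries the formyl carbon C1 on N7. N7 is joined to C6, and C6 is double-bonded to C3, the carbon with the two methyl groups. In the product `[H]/[N:7]=[CH:6]\[C:3](C)(C)[CH:1]=O` the formyl group stands on C3, which now has four carbon neighbours, and the nitrogen keeps only its hydrogen and its link to C6. On the drawings the bookkeeping is quick. C3-C1 forms. N7-C1 breaks. N7-C6 rises to a double bond. C3-C6 drops to a single bond. The reacting atoms C1, N7, C6 and C3 make a ring of four atoms at the transition state.

The forecaster pictured C1 bound to both N7 and C3 while it crosses over. It reasoned that the carbonyl oxygen could lend some lone-pair density to the migrating carbon and ease the passage. The forecaster argued that the amide-type sharing of the nitrogen lone pair with the formyl group would have to be given up on the way. It thought that the conjugation of the nitrogen with the neighbouring double bond would be sacrificed as well. In the forecaster's view the two methyl groups should help C3 electronically as the attacking end. From these costs the forecaster concluded that the barrier should be high. With partial bonds on both sides of a tight ring, it expected both changing bonds to be stretched, the new one slightly longer than the departing one. The forecaster judged that the transition state would be central.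

Now to what the calculation has for this step, geometry before energy. The old bond to nitrogen starts out as N7-C1 measuring 1.37 Å at the reactant end of the path. In the optimised saddle point the formyl carbon hangs between its two partners, with C3-C1 measuring 2.17 Å at the transition state. On that distance, the forecast of 2.10 Å for C3-C1 came out 0.07 Å too short, which counts as a hit. For reference, the finished bond is C3-C1 measuring 1.52 Å at the product end of the path. The other side of the ring shows N7-C1 measuring 2.06 Å at the transition state. The forecast of 1.95 Å for N7-C1 came out 0.11 Å too short, which counts as a hit.

Distances tell only part of how much bonding is left, and bond orders and charges tell the rest. A word on definitions: charges are IAO charges and bond orders are Wiberg bond orders in the IAO basis, at B3LYP-D3(BJ)/def2-SVP. The migrating carbon is attached through C3-C1 with a bond order of 0.34 at the transition state and N7-C1 with a bond order of 0.36. The backbone of the ring has N7-C6 with a bond order of 1.31 and C3-C6 with a bond order of 1.26. Expressed as progress, C3-C1 has made 34% of its change in bond order, while N7-C1 has made 71% of its change in bond order. The computed comparison is plain: at the transition state, C3-C1 is less advanced than N7-C1. The average is also available: on average the two forming and breaking bonds stand at 52% of their change in bond order at the transition state. Concerning the place of the saddle point along the way, the blind forecast that the transition state would be central holds: this is a central transition state. As to the course of the whole event, the path runs in one stage.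

The charges say where the electrons sit while the formyl group is in transit. The nitrogen goes from N7 with a charge of -0.31 e at the reactant end of the path to N7 with a charge of -0.51 e at the transition state. The formyl carbon goes from C1 with a charge of 0.31 e at the reactant end of the path to C1 with a charge of 0.27 e at the transition state. The receiving carbon goes from C3 with a charge of 0.01 e at the reactant end of the path to C3 with a charge of -0.02 e at the transition state.

That leaves the energies, and the convention comes with them: barriers are counted from the minimum at the reactant end of the path; unless something else is named they are given in electronic energy, in the gas phase, at ωB97M-V/def2-TZVP//B3LYP-D3(BJ)/def2-SVP. For the balance between the two ends, the calculation finds a reaction energy in electronic energy between the minima at the two ends of the path at ωB97M-V/def2-TZVP//B3LYP-D3(BJ)/def2-SVP in the gas phase that comes to 13.6 kcal/mol. The climb to the four-atom ring comes out as a barrier in electronic energy above the minimum at the reactant end of the path at ωB97M-V/def2-TZVP//B3LYP-D3(BJ)/def2-SVP in the gas phase that comes to 74.9 kcal/mol. Against that figure, the blind forecast of 42.0 kcal/mol for the barrier in electronic energy above the minimum at the reactant end of the path at ωB97M-V/def2-TZVP//B3LYP-D3(BJ)/def2-SVP in the gas phase came out 32.9 kcal/mol too low.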